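Start with the structures as drawn: `CO/[C:1]([CH:8]=[CH2:7])=[CH:5]\CCC/[CH:6]=[CH:2]/Cl>>CO[C:1]1=[CH:8][CH2:7][C@H:2](Cl)[C@H:6]2CCC[C@H:5]12`. What sits on the reacting atoms? C1 carries a methoxy group, C2 carries a chlorine, and a chain of three methylene groups links C5 to C6. Two bonds form, C7-C2 and C5-C6. C8-C1 rises to a double bond, while C7-C8, C1-C5 and C2-C6 each drop to a single bond. The product as drawn holds a six-membered ring fused to a five-membered ring. As drawn, from left to right, this step is an intramolecular Diels-Alder reaction.

What would the structures lead one to expect? The forecaster reasoned that the methoxy group on C1 should help and that the chlorine on C2 would be only a weak acceptor. The forecaster thought the tether would cost some energy on the way to the trans fusion. The forecaster reasoned that the reactant would rest s-trans and that reaching the s-cis form would add to the barrier. The forecaster expected the exchange of two pi bonds for two sigma bonds to release much energy. It reasoned that the new five-membered ring and the trans fusion would eat part of that gain.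

The saddle point in the calculation has a trans ring fusion. Before any number, what exactly is being counted? What follows is electronic energy at ωB97M-V/def2-TZVP on geometries from B3LYP-D3(BJ)/def2-SVP in the gas phase, with each barrier counted from the reactant at its lowest located minimum, wherever nothing else is named. The calculation finds a barrier that comes to 29.3 kcal/mol in electronic energy above the reactant at its lowest located minimum at ωB97M-V/def2-TZVP//B3LYP-D3(BJ)/def2-SVP in the gas phase. The blind forecast of 28.0 kcal/mol for the barrier in electronic energy above the reactant at its lowest located minimum at ωB97M-V/def2-TZVP//B3LYP-D3(BJ)/def2-SVP in the gas phase lies 1.3 kcal/mol under the calculated value and counts as a hit.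

Is that the only number that deserves the name? Zero-point energy comes next, and with it the step shows a barrier that comes to 30.0 kcal/mol in electronic energy with zero-point energy above the reactant at its lowest located minimum at ωB97M-V/def2-TZVP//B3LYP-D3(BJ)/def2-SVP in the gas phase. The enthalpy of activation is the heat content of the saddle point minus that of the reactant, with zero-point and thermal energy counted in. Enthalpy gives a barrier that comes to 28.7 kcal/mol in enthalpy above the reactant at its lowest located minimum at ωB97M-V/def2-TZVP//B3LYP-D3(BJ)/def2-SVP in the gas phase. What of free energy? Here the step has a barrier that comes to 33.1 kcal/mol in free energy (harmonic, 1 atm) above the reactant at its lowest located minimum at ωB97M-V/def2-TZVP//B3LYP-D3(BJ)/def2-SVP in the gas phase. Going from electronic energy to free energy (harmonic, 1 atm) at B3LYP-D3(BJ)/def2-SVP in the gas phase raises the barrier, counted from the reactant at its lowest located minimum, by 3.8 kcal/mol. The treatment of the low modes must also be named, and it yields a barrier that comes to 32.1 kcal/mol in free energy (low modes after Grimme, 1 atm) above the reactant at its lowest located minimum at ωB97M-V/def2-TZVP//B3LYP-D3(BJ)/def2-SVP in the gas phase. Does the standard state matter? The harmonic treatment now gives a barrier that comes to 33.1 kcal/mol in free energy (harmonic, 1 M) above the reactant at its lowest located minimum at ωB97M-V/def2-TZVP//B3LYP-D3(BJ)/def2-SVP in the gas phase. With the low modes treated as before, the answer is a barrier that comes to 32.1 kcal/mol in free energy (low modes after Grimme, 1 M) above the reactant at its lowest located minimum at ωB97M-V/def2-TZVP//B3LYP-D3(BJ)/def2-SVP in the gas phase.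

A sceptic also asks what the method contributes, with the geometries held fixed. One set of structures, the saddle point and the minima on both sides as optimised at B3LYP-D3(BJ)/def2-SVP, gives a barrier in electronic energy above the reactant at its lowest located minimum in the gas phase of 24.0 kcal/mol at B3LYP-D3(BJ)/def2-SVP, 24.6 kcal/mol at B3LYP-D3(BJ)/6-31G(d), 29.9 kcal/mol at ωB97X-D/6-311+G(d,p), 28.3 kcal/mol at ωB97X-D/def2-SVP and 29.3 kcal/mol at ωB97M-V/def2-TZVP. With B3LYP-D3(BJ)/def2-SVP as the reference, B3LYP-D3(BJ)/6-31G(d)//B3LYP-D3(BJ)/def2-SVP moves the barrier, counted from the reactant at its lowest located minimum, by no more than 0.6 kcal/mol, in electronic energy in the gas phase: the two values count as about the same. Next, with B3LYP-D3(BJ)/def2-SVP as the reference, ωB97X-D/def2-SVP//B3LYP-D3(BJ)/def2-SVP gives a barrier, counted from the reactant at its lowest located minimum, that is 4.3 kcal/mol higher, in electronic energy in the gas phase. A further comparison stands beside it: with B3LYP-D3(BJ)/def2-SVP as the reference, ωB97X-D/6-311+G(d,p)//B3LYP-D3(BJ)/def2-SVP gives a barrier, counted from the reactant at its lowest located minimum, that is 5.9 kcal/mol higher, in electronic energy in the gas phase.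

Where does the step lead? The path has a reaction energy that comes to -39.3 kcal/mol in electronic energy between the minima at the two ends of the path at B3LYP-D3(BJ)/def2-SVP in the gas phase. The step shows a reaction energy that comes to -43.0 kcal/mol in electronic energy between the minima at the two ends of the path at ωB97M-V/def2-TZVP//B3LYP-D3(BJ)/def2-SVP in the gas phase. The end species give a reaction energy that comes to -42.2 kcal/mol in electronic energy between the reactant and the product, each at its lowest located minimum at ωB97M-V/def2-TZVP//B3LYP-D3(BJ)/def2-SVP in the gas phase. The blind forecast of -34.0 kcal/mol for the reaction energy in electronic energy between the reactant and the product, each at its lowest located minimum at ωB97M-V/def2-TZVP//B3LYP-D3(BJ)/def2-SVP in the gas phase lies 8.2 kcal/mol over the calculated value.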